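Start with what sits where on the two partners. In `CC(C)[C:4]([C:2](C)=[O:9])=[C:8]=[O:5]` one carbon, C4, carries three things: an isopropyl group, the acetyl carbon C2 and the ketene carbon C8. C2 holds a methyl group and the carbonyl oxygen O9, and C8 holds the ketene oxygen O5. The other partner, `C[C:3]#[CH:6]`, is propyne: C3 carries a methyl group and C6 carries a single hydrogen. One alkyne end is substituted and the other is not, and the ketene partner has two ends to receive them, O9 and C8, on one chain of four atoms: O9, C2, C4, C8.

Each alkyne carbon can go to either end, and that gives the fork. On the path named substituted carbon at acyl oxygen, O9-C3 forms and C8-C6 forms: `CC(C)[C:4]([C:2](C)=[O:9])=[C:8]=[O:5].C[C:3]#[CH:6]>>CC(C)[c:4]1[c:2](C)[o:9][c:3](C)[cH:6][c:8]1=[O:5]`. On the path named substituted carbon at ketene carbon, O9-C6 forms and C8-C3 forms: `CC(C)[C:4]([C:2](C)=[O:9])=[C:8]=[O:5].C[C:3]#[CH:6]>>CC(C)[c:4]1[c:2](C)[o:9][cH:6][c:3](C)[c:8]1=[O:5]`. The drawn products, `C[c:3]1[cH:6][c:8](=[O:5])[c:4](C(C)C)[c:2](C)[o:9]1` and `C[c:2]1[o:9][cH:6][c:3](C)[c:8](=[O:5])[c:4]1C(C)C`, each hold a six-membered ring, and in both the isopropyl group stands next to the ring carbonyl. They differ in where the methyl group from the alkyne sits: in the first it stands on the ring carbon beside the ring oxygen, in the second on the ring carbon beside the ring carbonyl. On either path, as drawn, O9-C2 and C4-C8 drop to single bonds, C3-C6 drops from a triple to a double bond and C2-C4 rises to a double bond.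

From the structures alone, one would ask which way round the alkyne should sit. The forecaster reasoned that C8 should be the electrophilic end of the four-atom chain and O9 the nucleophilic end. The forecaster thought that the methyl group on C3 would make C6 the more nucleophilic alkyne carbon. It reasoned that attack of C8 at C6 would leave positive charge on C3, where the methyl group should stabilize it. The forecaster argued that the reverse orientation would put that charge on C6 with no stabilizing group. The forecaster expected that the path with the substituted carbon at the acyl oxygen would have the lower barrier, and it also guessed the size of the gap.

Unless something else is named, an energy here is an electronic energy at ωB97M-V/def2-TZVP on geometries from B3LYP-D3(BJ)/def2-SVP in the gas phase, and a barrier is counted from the separated molecules. On the two barriers, the blind forecast that the substituted carbon at acyl oxygen path would have the lower barrier holds: the barrier in electronic energy above the separated molecules at ωB97M-V/def2-TZVP//B3LYP-D3(BJ)/def2-SVP in the gas phase on the substituted carbon at acyl oxygen path, 23.3 kcal/mol, is lower than that on the substituted carbon at ketene carbon path, 27.4 kcal/mol. The blind forecast of 4.0 kcal/mol for the gap by which the substituted carbon at acyl oxygen path would lie below the other, both barriers taken in electronic energy above the separated molecules at ωB97M-V/def2-TZVP//B3LYP-D3(BJ)/def2-SVP in the gas phase, came out 0.1 kcal/mol too small, which counts as a hit.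

Now for the structures at the top of each climb. The bond orders are of Wiberg's kind, in the IAO basis and the charges are IAO charges, at B3LYP-D3(BJ)/def2-SVP. With C8 meeting C6 and O9 reaching for C3, the optimised structure has lengths of 2.33 Å for O9-C3 and 1.99 Å for C8-C6 at the transition state of the substituted carbon at acyl oxygen path. At the transition state of the substituted carbon at acyl oxygen path, C8-C6 is further along than O9-C3. Turn the alkyne round and the structure has lengths of 2.17 Å for O9-C6 and 2.08 Å for C8-C3 at the transition state of the substituted carbon at ketene carbon path. As for where the top of the climb sits, the transition state is early in both paths.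

With both structures in view, back to the energies. In the calculation, the barrier in electronic energy above the separated molecules at ωB97M-V/def2-TZVP//B3LYP-D3(BJ)/def2-SVP in the gas phase of the substituted carbon at ketene carbon path lies 4.1 kcal/mol above that of the substituted carbon at acyl oxygen path. The substituted carbon at acyl oxygen path is favoured over the substituted carbon at ketene carbon path, of the paths computed.

What can be set side by side at the two reacting ends of the ketene partner? At the acyl oxygen, the charge on O9 at the transition state of the substituted carbon at ketene carbon path, -0.44 e, is more positive than that at the transition state of the substituted carbon at acyl oxygen path, -0.47 e. At the ketene carbon, the charge on C8 at the transition state of the substituted carbon at acyl oxygen path, 0.42 e, and that at the transition state of the substituted carbon at ketene carbon path, 0.42 e, are about the same.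

Going on to the finished rings, the reaction energy in electronic energy between the separate, relaxed molecules of the two sides at ωB97M-V/def2-TZVP//B3LYP-D3(BJ)/def2-SVP in the gas phase on the substituted carbon at ketene carbon path, -55.7 kcal/mol, is higher than that on the substituted carbon at acyl oxygen path, -57.6 kcal/mol. Taking the method behind the geometries for one more look, the barrier in electronic energy above the separated molecules at B3LYP-D3(BJ)/def2-SVP in the gas phase on the substituted carbon at ketene carbon path, 20.3 kcal/mol, is higher than that on the substituted carbon at acyl oxygen path, 16.5 kcal/mol.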